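Note to self: this one is a single molecule with an aldehyde group at each end of its chain, and the two ends are the reacting sites: `O=[CH:7]CC(O)(O)[CH:2]=[O:1]>>O=[C:7]1CC(O)(O)[CH:2]1[OH:1]`. The steps of one class all share one pattern of changing bonds between the same elements; in this step a carbon-carbon bond forms, a hydrogen-oxygen bond forms, a carbon-hydrogen bond breaks and a carbon-oxygen double bond becomes a single bond; the members are steps that start from one molecule, taken from two public data sets and computed anew. In the steps of one class the same bonds change and the same ones share an atom; the members have at most 10 non-hydrogen atoms.

Now the reacting atoms as drawn. C7 is an aldehyde carbon: it holds a doubly bonded oxygen, H7 and a methylene group. C2 is the other aldehyde carbon: it holds O1 through the double bond, its own hydrogen, and a neighbouring carbon that carries two hydroxy groups. That neighbouring carbon is bonded to the methylene group, which leaves two carbons between C2 and C7 along the chain. In this step C7-H7 breaks, and H7 ends up on O1 in the new O1-H7 bond. C2-C7 is the new carbon-carbon bond, joining the two ends of the chain. C2-O1 drops to a single bond. At the saddle point the reacting atoms C2, C7, H7 and O1 form a ring of four atoms. The product has a four-membered carbon ring: C7 is now a ketone carbon bonded to C2, and C2 now bears a hydroxy group, made up of O1 and the former H7, beside its own hydrogen.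

Both barriers count from the minimum at the reactant end of the path, at B3LYP-D3(BJ)/def2-SVP, with geometries and harmonic frequencies of that level, as an ideal gas at 298.15 K and 1 atm; in this class one molecule passes through the saddle point. A Gibbs free energy of activation adds to the electronic barrier the changes in zero-point energy, thermal enthalpy and, times minus the temperature, entropy. For this step the calculation gives 82.7 kcal/mol in electronic energy and 81.0 kcal/mol in free energy: its correction is -1.7 kcal/mol. 96 steps of the class are counted: their median correction is -2.3 kcal/mol, and four of five run from -3.3 kcal/mol to -1.1 kcal/mol; this step's correction lies inside that range. Taking 2.3 kcal/mol off the electronic barrier of each of these steps gave the one in free energy to within 1.2 kcal/mol in at least four cases in five: the margin to keep. The rule's answer for this step is 80.4 kcal/mol, the calculated barrier 81.0 kcal/mol; they part by 0.6 kcal/mol: inside the margin.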